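I start with what is drawn. `Cl[C:9]#[N+:7][N-:4]c1ccccc1` carries a chlorine on C9 and a phenyl ring on N4. N7 sits between them, with a triple bond to C9 and a single bond to N4. The formal charges are plus on N7 and minus on N4. `CC(=O)[C:6](C)=[CH2:1]` has a double bond between C1 and C6. C1 is a bare methylene end. C6 carries a methyl group and an acetyl group, and it has no hydrogen.

Those are the atoms that matter. C9 and N4 are the two ends of the first molecule, C1 and C6 the two ends of the second, and I see two ways to pair them. One way joins C9 to C1 and N4 to C6: `Cl[C:9]#[N+:7][N-:4]c1ccccc1.CC(=O)[C:6](C)=[CH2:1]>>CC(=O)[C@:6]1(C)[N:4](c2ccccc2)[N:7]=[C:9](Cl)[CH2:1]1`. I call this the substituted carbon at nitrogen path. The other way joins C9 to C6 and N4 to C1: `Cl[C:9]#[N+:7][N-:4]c1ccccc1.CC(=O)[C:6](C)=[CH2:1]>>CC(=O)[C@:6]1(C)[C:9](Cl)=[N:7][N:4](c2ccccc2)[CH2:1]1`. That is the substituted carbon at carbon path. Two bonds form on each path, and C1-C6 drops to a single bond and N7-C9 to a double bond on each. Each product is a ring of five atoms. The ring `CC(=O)[C@@:6]1(C)[CH2:1][C:9](Cl)=[N:7][N:4]1c1ccccc1` has C6 bonded to N4, the nitrogen with the phenyl ring. The ring `CC(=O)[C@@:6]1(C)[CH2:1][N:4](c2ccccc2)[N:7]=[C:9]1Cl` has C6 bonded to C9, the carbon with the chlorine, and N4 bonded to C1. In both rings C6 has four neighbours and no hydrogen.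

Which pairing? I turn to what a forecaster made of these structures. The forecaster reasoned that the enone would be electron-poor, so the filled orbital of the dipole should meet the empty orbital of the alkene. It reasoned that this filled orbital would be largest on C9 because the anionic nitrogen would feed density toward carbon. It reasoned that the empty orbital would be largest on C1 because the acetyl group would pull density from the far end of the double bond. The forecaster argued that large lobe should meet large lobe, which would join C9 to C1 and N4 to C6. The forecaster judged that the phenyl on N4 would cost something at C6, and that the methyl group on C6 would make that cost real. It thought that this cost should shrink the gap between the paths. It argued that the orbital mismatch on the other path should still outweigh that cost. The forecaster expected that the substituted carbon at nitrogen path would have the lower barrier, and it guessed a size for the gap.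

Now the energies. What follows is electronic energy at ωB97M-V/def2-TZVP on geometries from B3LYP-D3(BJ)/def2-SVP in the gas phase, with each barrier counted from the separated molecules, wherever nothing else is named. The blind forecast that the substituted carbon at nitrogen path would have the lower barrier holds: the barrier in electronic energy above the separated molecules at ωB97M-V/def2-TZVP//B3LYP-D3(BJ)/def2-SVP in the gas phase on the substituted carbon at carbon path, 1.0 kcal/mol, is higher than that on the substituted carbon at nitrogen path, -2.7 kcal/mol. Next, the size of the gap. The blind forecast of 2.5 kcal/mol for the gap by which the substituted carbon at nitrogen path would lie below the other, both barriers taken in electronic energy above the separated molecules at ωB97M-V/def2-TZVP//B3LYP-D3(BJ)/def2-SVP in the gas phase, came out 1.2 kcal/mol too small, which counts as a hit.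

With the barriers in hand, I go back to the bonds at the saddle points. Bond orders are Wiberg bond orders in the IAO basis, at B3LYP-D3(BJ)/def2-SVP. I begin with the substituted carbon at nitrogen path. In its transition state the acetyl carbonyl is s-trans to the C1-C6 double bond. This saddle point shows 2.42 Å for C9-C1 and 2.71 Å for N4-C6 at the transition state of the substituted carbon at nitrogen path. As for progress, C9-C1 has made 17% of its change in bond order, and N4-C6 has made 8% of its change in bond order.

I move to the substituted carbon at carbon path, with the acetyl carbonyl also s-trans to C1-C6, and with a ring of five reacting atoms. The saddle point there shows 2.41 Å for C9-C6 and 2.41 Å for N4-C1 at the transition state of the substituted carbon at carbon path. On progress, C9-C6 has made 17% of its change in bond order, and N4-C1 has made 19% of its change in bond order. At the transition state of the substituted carbon at carbon path, N4-C1 and C9-C6 are about equally far along.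

Where do the two saddle points sit along their paths? The transition state is early in both paths.

The products come next. For the ring with C6 on N4 I get a reaction energy of -74.9 kcal/mol in electronic energy between the separate, relaxed molecules of the two sides at ωB97M-V/def2-TZVP//B3LYP-D3(BJ)/def2-SVP in the gas phase on the substituted carbon at nitrogen path. For the ring with C6 on C9 I get a reaction energy of -73.9 kcal/mol in electronic energy between the separate, relaxed molecules of the two sides at ωB97M-V/def2-TZVP//B3LYP-D3(BJ)/def2-SVP in the gas phase on the substituted carbon at carbon path.

Now I commit to the comparison of the two paths. The substituted carbon at nitrogen path is favoured over the substituted carbon at carbon path, of the paths computed. The barrier in electronic energy above the separated molecules at ωB97M-V/def2-TZVP//B3LYP-D3(BJ)/def2-SVP in the gas phase of the substituted carbon at nitrogen path lies 3.7 kcal/mol below that of the substituted carbon at carbon path. One check remains, on the same two transition states. The barrier in electronic energy above the separated molecules at B3LYP-D3(BJ)/def2-SVP in the gas phase on the substituted carbon at nitrogen path, -7.7 kcal/mol, is lower than that on the substituted carbon at carbon path, -3.3 kcal/mol.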